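Student: How high is the barrier of this step, and how much does the number depend on the level of theory?

Tutor: Let us begin with the bonds, and read them off the reaction as drawn, `C[CH2:3][CH:8](N)[NH:1]N.[H]/[N:7]=[N:6]/[H]>>C[CH2:3][NH:6][NH2:7].N/[N:1]=[CH:8]\N`. Two bonds have to be made: N7-H1 forms, and C3-N6 forms. Two have to be broken: H1-N1 breaks, and C3-C8 breaks. In the same step, C8-N1 rises to a double bond and N6-N7 drops to a single bond. H1 thus passes from N1 to N7, and C3, the methylene end of the ethyl group, passes from C8 to N6. At the saddle point the reacting atoms form a ring of six atoms.

The calculation located the saddle point and the minima on both sides at B3LYP-D3(BJ)/def2-SVP, and every other level here is a single point on those geometries. How high is the barrier at the level of the optimisation? What do the other two levels give, and how far do they lie from it?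

Let us fix the convention: unless something else is named, an energy here is an electronic energy at B3LYP-D3(BJ)/def2-SVP in the gas phase, and a barrier is counted from the separated molecules. The level of the optimisation gives a barrier of 56.2 kcal/mol in electronic energy above the separated molecules at B3LYP-D3(BJ)/def2-SVP in the gas phase. Keep the basis set and leave out the dispersion term, and on those geometries the calculation comes to a barrier of 63.0 kcal/mol in electronic energy above the separated molecules at B3LYP/def2-SVP//B3LYP-D3(BJ)/def2-SVP in the gas phase. Another functional with another basis set yields a barrier of 73.5 kcal/mol in electronic energy above the separated molecules at ωB97M-V/def2-TZVP//B3LYP-D3(BJ)/def2-SVP in the gas phase.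

Now the reaction energies, taken in the same order of levels. The first entry is a reaction energy of -13.2 kcal/mol in electronic energy between the separate, relaxed molecules of the two sides at B3LYP-D3(BJ)/def2-SVP in the gas phase. Next comes a reaction energy of -14.5 kcal/mol in electronic energy between the separate, relaxed molecules of the two sides at B3LYP/def2-SVP//B3LYP-D3(BJ)/def2-SVP in the gas phase. The third entry is a reaction energy of -10.3 kcal/mol in electronic energy between the separate, relaxed molecules of the two sides at ωB97M-V/def2-TZVP//B3LYP-D3(BJ)/def2-SVP in the gas phase.

Back to the barrier, then, and to your second question. What does the dispersion term do here? At B3LYP-D3(BJ)/def2-SVP, in electronic energy, the D3(BJ) dispersion term lowers the barrier, counted from the separated molecules, by 6.9 kcal/mol. And what does the remaining level do to the barrier? In electronic energy in the gas phase, the change from B3LYP-D3(BJ)/def2-SVP to ωB97M-V/def2-TZVP//B3LYP-D3(BJ)/def2-SVP raises the barrier, counted from the separated molecules, by 17.4 kcal/mol.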